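Start with the reaction as drawn, `CCO[C:8]1=[CH:4][CH:1]=[CH:6][C@@H:5]1[SiH:3](C)C>>CCO[C@@:8]1([SiH:3](C)C)[CH:4]=[CH:1][CH:6]=[CH:5]1`, and read off what sits on the atoms that react. C5 is a ring carbon with four single bonds: it bears a hydrogen and a dimethylsilyl group, whose silicon, Si3, carries two methyl groups and a hydrogen of its own. Its ring neighbour C8 bears an ethoxy group, joined through oxygen. The step drawn here, read from left to right, is a [1,5]-sigmatropic shift of a silyl group around a cyclopentadiene ring.

What does the reactant look like as a whole? It is a five-membered carbon ring, running C8, C4, C1, C6, C5 and closed by the single bond C5-C8. C8-C4 and C1-C6 are its two double bonds, and the single bond C4-C1 joins them. C8 therefore stands at one end of the diene with its ethoxy group, and C5, the ring's one saturated carbon, links the two ends.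

Which bonds must change? Look at silicon. Si3-C5 breaks and Si3-C8 forms, and these two carbons are directly bonded to each other, so silicon ends up on the neighbouring ring atom. What happens to the double bonds? C8-C4 drops to a single bond, and so does C1-C6. C4-C1 rises to a double bond, and so does C5-C6. C5-C8 stays a single bond in both structures.

And what is new in the product, `CCO[C:8]1([SiH:3](C)C)[CH:4]=[CH:1][CH:6]=[CH:5]1`? C8 now bears both the ethoxy group and the dimethylsilyl group, and C5 bears a hydrogen alone.

Geometries from B3LYP-D3(BJ)/def2-SVP; on them electronic energies in the gas phase, barriers from the reactant at its lowest located minimum. Between B3LYP/def2-SVP and B3LYP-D3(BJ)/def2-SVP this step's barrier moves by -1.0 kcal/mol: from 22.1 kcal/mol to 21.1 kcal/mol. In its class, 212 steps computed alike, the same change comes to -0.4 kcal/mol in the median and to between -1.1 kcal/mol and +0.4 kcal/mol in eight of ten: this step lies inside that span. The class's median move, -0.4 kcal/mol, is small: what counts on a next step of this class computed alike is the allowance: the barrier at B3LYP/def2-SVP with the median added came within 0.8 kcal/mol of the barrier at B3LYP-D3(BJ)/def2-SVP in eight of ten or more of these steps. For this step too the sum came within the allowance: 21.7 kcal/mol, 0.6 kcal/mol from its barrier at B3LYP-D3(BJ)/def2-SVP.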